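`CS(=O)(=O)[N:5]=[N+:6]=[N-:2].C[C:1]#[C:7]Br`

N5-C1 and N2-C7 are the two bonds that have to be made in `CS(=O)(=O)[N:5]=[N+:6]=[N-:2].C[C:1]#[C:7]Br>>CS(=O)(=O)[n:5]1[n:6][n:2][c:7](Br)[c:1]1C`. Nothing on that drawing has to break: N6-N2 and C1-C7 both still stand on the right, inside the ring. Check the atoms one at a time. In `CS(=O)(=O)[N:5]=[N+:6]=[N-:2]` the chain runs N5, N6, N2; N5 carries the methanesulfonyl group, N6 the formal positive charge and N2 the formal negative one. In `C[C:1]#[C:7]Br` C1 and C7 share a triple bond; C1 bears the methyl group and C7 the bromine. The labels fix who meets whom: N5 goes to the methyl-bearing C1, and N2 goes to the bromine-bearing C7. The drawn product `C[c:1]1[c:7](Br)[n:2][n:6][n:5]1S(C)(=O)=O` has a ring of five atoms, three of them nitrogen. The methanesulfonyl group stays on N5, the methyl group on C1, the bromine on C7.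

The step drawn here, read from left to right, is a 1,3-dipolar cycloaddition of an azide to an alkyne.

Four atoms carry the two new bonds: N5 and N2 at the two ends of the nitrogen chain, C1 and C7 at the two ends of the triple bond. Unless something else is named, an energy here is an electronic energy at B3LYP-D3(BJ)/def2-SVP in the gas phase and a barrier is counted from the complex of the two partners. The bond orders are of Wiberg's kind, in the IAO basis. In the calculation, along the path the bonds change in one stage.

What separates N5 from C1, and N2 from C7, near the start of the stretch in which the bonds change? 2% into the stretch of the path in which the bonds change, the electronic energy at B3LYP-D3(BJ)/def2-SVP in the gas phase stands at 17.5 kcal/mol above the complex of the two partners; N5-C1 is 2.49 Å long (bond order 0.07), N2-C7 is 2.50 Å long (0.07).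

Where, on that stretch, does the transition state lie? The transition state lies at 27% of the stretch of the path in which the bonds change.

How high is it? The optimised saddle point carries a 23.4 kcal/mol barrier in electronic energy above the complex of the two partners at B3LYP-D3(BJ)/def2-SVP in the gas phase. Beside it stands a 26.2 kcal/mol barrier in electronic energy above the complex of the two partners at ωB97M-V/def2-TZVP//B3LYP-D3(BJ)/def2-SVP in the gas phase.

And how far have N5-C1 and N2-C7 come at that saddle point? At the transition state the two forming bonds stand, on average, at 21% of their change in bond order; under 40% counts as early and over 60% as late, so it is early; the per cent of the stretch measures something else, the place on the way.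

Further on, what lengths do N5-C1 and N2-C7 reach, and at what energy? 74% into the stretch of the path in which the bonds change, the electronic energy at B3LYP-D3(BJ)/def2-SVP in the gas phase stands at 9.7 kcal/mol below the complex of the two partners; N5-C1 is 1.83 Å long (bond order 0.78), N2-C7 is 1.53 Å long (1.02). The path goes on beyond the point at 74% of that stretch: the energy there is still 51.8 kcal/mol above the minimum at the product end of the path. The calculation finds a reaction energy that comes to -61.5 kcal/mol in electronic energy between the minima at the two ends of the path at B3LYP-D3(BJ)/def2-SVP in the gas phase.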